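`[cH:2]1[cH:8][n:10][n:7][cH:5][n:9]1.COB(OC)/[CH:1]=[CH:6]/C`

Note to self: start from the drawing. The ring has six atoms, three of them nitrogen, and N7 and N10 are bonded to each other. C8 carries a hydrogen and sits between C2 and N10. C5 carries a hydrogen and sits between N7 and N9. On the alkene, C1 carries the boron with its two methoxy groups and C6 carries the methyl group.

The step as drawn: `[cH:2]1[cH:8][n:10][n:7][cH:5][n:9]1.COB(OC)/[CH:1]=[CH:6]/C>>COB(OC)[C@H:1]1[C@H:8]2[CH:2]=[N:9][C@H:5]([N:7]=[N:10]2)[C@@H:6]1C`

The step drawn here, read from left to right, is a Diels-Alder reaction of an azine with an alkene.

C8-C1 and C5-C6 form. C1-C6 drops to a single bond, while N10-N7 and C2-N9 each rise to a double bond.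

From the structures alone, the forecaster reasoned that the three ring nitrogens made the ring electron-poor and that it would want a partner that donates density. The forecaster thought the boron group a weak donor and the methyl group a modest one. The forecaster judged the alkene closer to neutral than to electron-rich, so it expected a moderate barrier that was clearly not low. It reasoned that two strong new bonds would outweigh the lost pi system of the ring. The forecaster expected the two new double bonds of the bicyclic product to hold that gain back, so it guessed a moderately downhill step.

Now the numbers: unless something else is named, an energy here is an electronic energy at ωB97M-V/def2-TZVP on geometries from B3LYP-D3(BJ)/def2-SVP in the gas phase, and a barrier is counted from the separated molecules. The climb to the saddle point comes out as a barrier of 18.0 kcal/mol in electronic energy above the separated molecules at ωB97M-V/def2-TZVP//B3LYP-D3(BJ)/def2-SVP in the gas phase. As for that climb, the blind forecast of 26.0 kcal/mol for the barrier in electronic energy above the separated molecules at ωB97M-V/def2-TZVP//B3LYP-D3(BJ)/def2-SVP in the gas phase came out 8.0 kcal/mol too high.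

Next, the kind of energy. With zero-point energy included, the saddle point stands at a barrier of 19.8 kcal/mol in electronic energy with zero-point energy above the separated molecules at ωB97M-V/def2-TZVP//B3LYP-D3(BJ)/def2-SVP in the gas phase. Enthalpy brings a barrier of 18.9 kcal/mol in enthalpy above the separated molecules at ωB97M-V/def2-TZVP//B3LYP-D3(BJ)/def2-SVP in the gas phase. Free energy brings a barrier of 33.9 kcal/mol in free energy (harmonic, 1 atm) above the separated molecules at ωB97M-V/def2-TZVP//B3LYP-D3(BJ)/def2-SVP in the gas phase. The low modes after Grimme give a barrier of 34.2 kcal/mol in free energy (low modes after Grimme, 1 atm) above the separated molecules at ωB97M-V/def2-TZVP//B3LYP-D3(BJ)/def2-SVP in the gas phase.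

The standard state of a dissolved species is the reference concentration at which its free energy is counted, a molar concentration in place of a gas pressure. On that footing the harmonic treatment gives a barrier of 32.0 kcal/mol in free energy (harmonic, 1 M) above the separated molecules at ωB97M-V/def2-TZVP//B3LYP-D3(BJ)/def2-SVP in the gas phase. The low modes after Grimme then give a barrier of 32.4 kcal/mol in free energy (low modes after Grimme, 1 M) above the separated molecules at ωB97M-V/def2-TZVP//B3LYP-D3(BJ)/def2-SVP in the gas phase.

Now the zero of the count. The complex of the two partners is the other starting point, and from there the calculation has a barrier of 25.0 kcal/mol in electronic energy above the complex of the two partners at ωB97M-V/def2-TZVP//B3LYP-D3(BJ)/def2-SVP in the gas phase. In free energy this start gives a barrier of 28.9 kcal/mol in free energy (harmonic, 1 atm) above the complex of the two partners at ωB97M-V/def2-TZVP//B3LYP-D3(BJ)/def2-SVP in the gas phase.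

And how far apart do the two zeros lie?

Counted from the complex of the two partners the barrier in electronic energy at B3LYP-D3(BJ)/def2-SVP in the gas phase is 9.8 kcal/mol higher than counted from the separated molecules. Keep basis-set superposition in mind: with a double-zeta basis, partners that sit close use each other's basis functions, so the complex and the saddle point both come out a few kcal/mol too low relative to the separated molecules.

Where does the step lead?

The step ends with a reaction energy of -16.3 kcal/mol in electronic energy between the separate, relaxed molecules of the two sides at ωB97M-V/def2-TZVP//B3LYP-D3(BJ)/def2-SVP in the gas phase. The blind forecast of -12.0 kcal/mol for the reaction energy in electronic energy between the separate, relaxed molecules of the two sides at ωB97M-V/def2-TZVP//B3LYP-D3(BJ)/def2-SVP in the gas phase came out 4.3 kcal/mol too high. The path has a reaction energy of -9.3 kcal/mol in electronic energy between the minima at the two ends of the path at ωB97M-V/def2-TZVP//B3LYP-D3(BJ)/def2-SVP in the gas phase. The geometry level gives a reaction energy of -3.0 kcal/mol in electronic energy between the minima at the two ends of the path at B3LYP-D3(BJ)/def2-SVP in the gas phase.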